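`Br[C:4]#[N+:3][O-:2].COC[CH:6]=[CH2:1]>>COC[C@H:6]1[C:4](Br)=[N:3][O:2][CH2:1]1`

`[CH:4]#[N+:3][O-:2].COC[CH:6]=[CH2:1]>>COC[C@@H:6]1[CH:4]=[N:3][O:2][CH2:1]1`

Read from left to right, both reactions drawn here are of one class: each is a 1,3-dipolar cycloaddition of a nitrile oxide to an alkene.

The single change between the two structures is the group on C4: bromine in the bromo member, hydrogen in the hydrogen member. That group sits on an atom that gains a bond. Each member starts from a nitrile oxide, a chain of C4, N3 and O2, with a triple bond C4-N3, a positive charge on N3 and a negative charge on O2. The partner in both is the same alkene: C1 is a terminal methylene, double-bonded to C6, and C6 carries a methoxymethyl group. Two bonds form, C4-C6 and O2-C1, and no bond breaks as drawn. C4-N3 drops to a double bond and C6-C1 drops to a single bond. The products are five-membered rings of C1, O2, N3, C4 and C6, which carry the methoxymethyl group on C6 and the bromine or hydrogen on C4.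

Which barrier is the lower is said only for gaps over 1.0 kcal/mol; either member's barrier starts from the separated molecules; the level and the medium stay the same throughout: B3LYP-D3(BJ)/def2-SVP, in the gas phase; the geometries come from B3LYP-D3(BJ)/def2-SVP for both kinds of energy, the harmonic frequencies from the same level; a free energy here means 298.15 K and an ideal gas at 1 atm for every molecule; at the saddle point the two molecules move as one: of two molecules' translation and rotation only one molecule's is left, and the free energy counts that loss where the electronic energy does not.

In electronic energy the calculation gives 5.9 kcal/mol for the bromo member and 10.8 kcal/mol for the hydrogen member, a gap of 4.9 kcal/mol with the bromo member as the lower.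

The barriers in free energy are 18.5 kcal/mol for the bromo member and 23.4 kcal/mol for the hydrogen member, a gap of 4.9 kcal/mol with the bromo member as the lower.

Going from electronic energy to free energy, the barrier of the bromo member moves by +12.6 kcal/mol, that of the hydrogen member by +12.6 kcal/mol; the gap, the hydrogen member's barrier less the bromo member's, stays at +4.9 kcal/mol: unchanged to the tenth.

Over 781 counted pairs, made of 884 reactions of this class, the same change of the kind of energy moves a barrier by 13.0 kcal/mol in the median and a pair's gap by 0.4 kcal/mol, sizes without sign; eight of ten gaps move by 0.8 kcal/mol or less; among the 445 pairs with a called gap in electronic energy the order is the same in free energy for 367, the other way round for none and too close to call for 78; the count takes in this pair too.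

Where a further pair of the class comes in, the gap in free energy is usually found within 0.8 kcal/mol of the gap in electronic energy; against a gap's 0.4 kcal/mol, a barrier's own median move is 13.0 kcal/mol: twice as much or more; these numbers are on the change of the kind of energy alone, not on how true the harmonic treatment is.

For this pair the gap's move is 0.0 kcal/mol: within the 0.8 kcal/mol that covers eight cases of ten; and the order stands: the lower barrier is the bromo member's in electronic energy and in free energy.

How often such an estimate holds was counted on some computed cases of the class; for further cases it may hold less often.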